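Notes on this one. Start with what the forecaster had in front of it: the drawn structures, the bonds that change, the level, the medium and the question. It had no number from the calculation, so no energy, no length, no orbital and no charge.

The step as drawn: `CC/[CH:7]=[N+:4](/C)[CH2-:5].C[C:8](C)=[CH2:1]>>CC[C@H:7]1[N:4](C)[CH2:5][CH2:1][C:8]1(C)C`.

The step drawn here, read from left to right, is a 1,3-dipolar cycloaddition of an azomethine ylide to an alkene.

Partner A is `[CH2-:5]/[N+:4](C)=[CH:7]\CC`, which bears N4, C5 and C7, and partner B is `[CH2:1]=[C:8](C)C`, which bears C1 and C8.

Reading the left side: N4 carries a positive formal charge, C5 a negative one, and N4 is double-bonded to C7. C7 bears an ethyl group and N4 bears a methyl group. In partner B, C8 bears two methyl groups and is double-bonded to C1, a methylene end. On the right, C7-C8 and C5-C1 are new bonds. C7-N4 drops to a single bond, and so does C8-C1. The product is a five-membered ring holding one nitrogen.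

The forecaster judged that partner A would be electron-rich, since C5 had no electron-withdrawing group on it. It reasoned that the dipole's filled orbital should then lie high. The forecaster expected that orbital to meet the empty orbital of the alkene in a reasonably good match. The forecaster also expected an entropic penalty on top of the electronic barrier, since two molecules would become one. From these two parts it arrived at a figure for the free-energy barrier.

The forecaster thought the two forming bonds would differ. C5-C1 was expected to be the shorter one, since it would join the two unsubstituted ends. The forecaster reasoned that the methyl groups on C8 would push charge toward C1, which should help that bond along. The forecaster thought C7-C8 should stay long, since it would join an ethyl-bearing carbon to a carbon with two methyl groups and the electronic match would be poorer.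

The forecaster reasoned that the step would be strongly exothermic. It argued that a charge-separated species and a pi bond would become two sigma bonds and a neutral amine. It concluded that the transition state should look like the separated reactants and be early.

Now the calculation. The optimised saddle point carries a single imaginary frequency of 338i cm-1. Its first forming bond to check is C7-C8 measuring 2.49 Å at the transition state.

The forecast of 2.45 Å for C7-C8 turned out 0.04 Å too short, which counts as a hit.

The other forming bond shows up as C5-C1 measuring 2.42 Å.

The forecast of 2.20 Å for C5-C1 turned out 0.22 Å too short.

In the motion across the saddle, C7-C8 makes up 44% of the stretching of the two forming bonds in the imaginary mode, and C5-C1 makes up 56% of the stretching of the two forming bonds in the imaginary mode. For scale, the finished ring has C7-C8 measuring 1.56 Å at the product end of the path and C5-C1 measuring 1.54 Å.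

How far have the bonds come? A convention for this: by bond order is meant the Wiberg bond order in the IAO basis, by charge the IAO charge, at B3LYP-D3(BJ)/def2-SVP. The new bonds stand at a bond order of 0.25 for C7-C8 at the transition state and a bond order of 0.30 for C5-C1. The old bonds show a bond order of 1.30 for C7-N4, a bond order of 1.31 for C5-N4 and a bond order of 1.61 for C8-C1. Per bond, C7-C8 has made 25% of its change in bond order, and C5-C1 has made 28% of its change in bond order. Overall, the two forming bonds have made 27% of their change in bond order on average.

The blind forecast that the transition state would be early holds: the transition state is early.

C5-C1 and C7-C8 are about equally far along at the transition state, and along the path the bonds change in one stage.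

On the frontier orbitals, the gap from the HOMO of partner A to the LUMO of partner B at B3LYP-D3(BJ)/def2-SVP, 4.6 eV, is smaller than the gap from the HOMO of partner B to the LUMO of partner A at B3LYP-D3(BJ)/def2-SVP, 6.8 eV. At the saddle point, partner A has given up 0.13 e of charge at the transition state, and partner B has taken up 0.13 e of charge at the transition state.

Now the energies: here the level is ωB97M-V/def2-TZVP//B3LYP-D3(BJ)/def2-SVP in the gas phase, energies are told in free energy (harmonic, 1 atm) and a barrier is measured from the separated molecules, save where something else is named. Bending the partners into shape has a price, and the electronic distortion energy of partner B at B3LYP-D3(BJ)/def2-SVP in the gas phase, 7.9 kcal/mol, is smaller than that of partner A, 9.8 kcal/mol. Between the bent partners there is an electronic interaction energy of -15.4 kcal/mol between the two distorted partners at the transition state at B3LYP-D3(BJ)/def2-SVP in the gas phase. The saddle point stands at a 2.2 kcal/mol barrier above the separated molecules, in electronic energy at B3LYP-D3(BJ)/def2-SVP in the gas phase.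

Going from the gas phase to the SMD (solvation model based on density) continuum model of acetonitrile at B3LYP-D3(BJ)/def2-SVP, in electronic energy, raises the barrier, counted from the separated molecules, by 1.9 kcal/mol.

Going from the gas phase to the SMD (solvation model based on density) continuum model of toluene at B3LYP-D3(BJ)/def2-SVP, in electronic energy, raises the barrier, counted from the separated molecules, by 1.5 kcal/mol.

The whole step carries a reaction energy that comes to -47.0 kcal/mol between the separate, relaxed molecules of the two sides, in free energy (harmonic, 1 atm) at ωB97M-V/def2-TZVP//B3LYP-D3(BJ)/def2-SVP in the gas phase.

Last, the climb in free energy.

On the geometries optimised at B3LYP-D3(BJ)/def2-SVP, the saddle point's and those of the minima on both sides, the barrier in free energy (harmonic, 1 atm) above the separated molecules in the gas phase comes to 17.9 kcal/mol at B3LYP-D3(BJ)/def2-SVP, 17.3 kcal/mol at PBE0-D3(BJ)/def2-SVP, 19.4 kcal/mol at ωB97X-D/def2-SVP, 22.9 kcal/mol at ωB97X-D/def2-TZVP and 22.0 kcal/mol at ωB97M-V/def2-TZVP.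

The blind forecast of 20.0 kcal/mol for the barrier in free energy (harmonic, 1 atm) above the separated molecules at ωB97M-V/def2-TZVP//B3LYP-D3(BJ)/def2-SVP in the gas phase turned out 2.0 kcal/mol too low, which counts as a hit.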